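In `C[C@]1(C=O)[NH:8][CH2:9]1>>C[C@]1(C=O)[NH2+:8][CH-:9]1`, which bonds have to change, and how far apart do two kinds of calculation put the barrier?

The bond to make is N8-H9, and the bond to break is C9-H9. A class here gathers steps in which the same bonds change; in this step a hydrogen-nitrogen bond forms and a carbon-hydrogen bond breaks; its fellow members are steps that start from one molecule, from two public data sets, recomputed here. The class takes in which changing bonds share an atom and leaves out all else in a structure; in size the members go up to 9 non-hydrogen atoms.

The reactant `C[C@@]1(C=O)[CH2:9][NH:8]1` is an aziridine, a saturated three-membered ring of N8, C9 and one other carbon, and it carries no formal charge. That other carbon is a stereocentre, and its two substituents are a methyl group and an aldehyde group. N8 is a secondary amine nitrogen, with its two ring bonds and one hydrogen. C9 is a ring methylene carbon, with its two ring bonds and two hydrogens, and H9 is one of those two hydrogens. Neither N8 nor C9 bears a carbon substituent of its own; both substituents stand on the carbon bonded to each of them. N8 and C9 are ring neighbours, so H9 travels from one atom to the atom directly bonded to it.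

In the product `C[C@@]1(C=O)[CH-:9][NH2+:8]1`, N8 holds the former H9 beside its own hydrogen, has four bonds and is drawn with a formal positive charge. C9 now bears a single hydrogen and is drawn with a formal negative charge.

Gas phase, electronic energies, barriers from the minimum at the reactant end of the path; the geometries come from B3LYP-D3(BJ)/def2-SVP. -0.3 kcal/mol: by so much this step's barrier moves from B3LYP/def2-SVP, 68.6 kcal/mol, to B3LYP-D3(BJ)/def2-SVP, 68.3 kcal/mol. For that change the class's median is -0.2 kcal/mol over 223 steps computed alike; eight of ten lie between -0.6 kcal/mol and +0.2 kcal/mol; this step lies inside that span. In the median the class hardly moves, by -0.2 kcal/mol: what matters is the allowance; the barrier at B3LYP-D3(BJ)/def2-SVP of a next step computed alike is estimated by its barrier at B3LYP/def2-SVP with the class's median added, give or take 0.4 kcal/mol: eight of ten or more of the counted steps lay inside. If nothing is added, this step's barrier at B3LYP/def2-SVP is 0.3 kcal/mol off the one at B3LYP-D3(BJ)/def2-SVP; the sum with the median, 68.4 kcal/mol, is 0.1 kcal/mol off, within the allowance. This step is one of the 223 steps counted.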